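Question: in the step `Fc1cc(F)cc(/[CH:6]=[CH:1]/[CH2:2][N:5]=[N+:8]=[N-:9])c1>>Fc1cc(F)cc([C@@H:6]([N:9]=[N+:8]=[N-:5])[CH:1]=[CH2:2])c1`, which bond gives way first, the one that breaks or the one that forms?

On the left, the azide chain hangs on C2 through N5, and the chain runs on through N8 to the terminal N9. C2 is a methylene end, joined to C1, and C1 is double-bonded to C6, which bears the difluorophenyl ring. On the right, N9 sits on C6 and the double bond lies between C1 and C2. As drawn, from left to right, this step is a [3,3]-sigmatropic shift of an allylic azide (Winstein rearrangement). N9-C6 forms and N5-C2 breaks. In the same step, C2-C1 rises to a double bond and C1-C6 drops to a single bond.

What do the two reacting bonds look like on the way? The end points have an N5-C2 distance of 1.48 Å at the reactant end of the path and an N9-C6 distance of 1.48 Å at the product end of the path. The saddle point, which carries a single imaginary frequency of 284i cm-1, has N9-C6 at 2.12 Å and N5-C2 at 2.23 Å at the transition state.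

How far has each bond come there? Throughout, by bond order is meant the Wiberg bond order in the IAO basis, by charge the IAO charge. N9-C6 stands at 37% of its change in bond order at the transition state, and N5-C2 stands at 70% of its change in bond order. Along the path N5-C2 changes before N9-C6, and along the path the bonds change in one stage. The allyl carbons show a C2-C1 bond order of 1.56 at the transition state and a C1-C6 bond order of 1.37, and the azide chain shows an N9-N8 bond order of 1.87 and an N8-N5 bond order of 1.94.

Where does this point lie between reactant and product? The two forming and breaking bonds have made 54% of their change in bond order on average, and the transition state is central.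

How does charge shift across the atoms of the forming bond? At its carbon end the calculation has -0.13 e on C6 at the reactant end of the path and -0.03 e on C6 at the transition state. Its nitrogen end carries -0.18 e on N9 at the reactant end of the path and -0.32 e on N9 at the transition state.

How high is the climb, and where does the step end? Here barriers are counted from the reactant at its lowest located minimum; unless something else is named they are given in free energy (harmonic, 1 atm), in the gas phase, at B3LYP-D3(BJ)/def2-SVP. The way over the saddle point costs a barrier in free energy (harmonic, 1 atm) above the reactant at its lowest located minimum at B3LYP-D3(BJ)/def2-SVP in the gas phase that comes to 25.8 kcal/mol. The step closes with a 4.1 kcal/mol reaction energy in free energy (harmonic, 1 atm) between the separate, relaxed molecules of the two sides at B3LYP-D3(BJ)/def2-SVP in the gas phase.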